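What are the changes in bonding, the shape of the transition state and the energy cost of the step `C#CCOC(=O)C[C@@H]1C(C(=O)OC[C:6]#[CH:3])=C(N)Oc2ccc(-c3ccc(C)nc3)cc21.COc1ccc([N:7]=[N+:5]=[N-:9])cc1>>C#CCOC(=O)C[C@@H]1C(C(=O)OC[c:6]2[cH:3][n:7](-c3ccc(OC)cc3)[n:5][n:9]2)=C(N)Oc2ccc(-c3ccc(C)nc3)cc21`?

C3-N7 and C6-N9 are the bonds to be made. Nothing has to break outright: every connection of the reactants stands again in the product as drawn. In the reactants C6-C3 is drawn as a triple bond, and N7-N5 and N5-N9 as the double bonds of the azide; in the product each of them lies in the new ring. The product carries a new five-membered ring made of two carbons and three nitrogens. In kind, the step is a cycloaddition of an azide to a terminal alkyne that gives the 1,4-triazole.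

Now the neighbours of the reacting atoms. C3 carries the terminal hydrogen, and C6 carries a methylene group tied to the ester oxygen. N7 carries the aryl ring with its methoxy group, N5 bears the formal positive charge and N9 the formal negative charge. The substrate holds a second terminal alkyne in its other ester group, and the product shows that one unchanged.

Here, GFN2-xTB gave both the charges and the Wiberg bond orders. Three questions are open. Do C3-N7 and C6-N9 reach the same distance at the saddle point? What has become of the bonds of the reactants there? Which partner gives up charge? The source of energies and geometries is OrbMol v2, a neural network potential. The potential imitates ωB97M-V/def2-TZVPD. Energies and geometries both carry a correction from a small network taught on similar steps at the potential's target DFT level.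

C3-N7 at the saddle point, 2.15 Å, and C6-N9, 2.15 Å, are about the same. Those distances stand beside C3-N7 measuring 1.35 Å at the product end of the path and C6-N9 measuring 1.36 Å at the path's end. The new bonds show a C3-N7 bond order of 0.24 at the transition state and a C6-N9 bond order of 0.26. The bonds present in the reactants carry a C6-C3 bond order of 2.59, an N7-N5 bond order of 1.45 and an N5-N9 bond order of 2.08. As for the charge, the substrate has given up electron density at the saddle point, and the anisyl azide has taken up electron density at the saddle point.

What is the barrier, and where does the step come out? Throughout, numbers mean gas-phase electronic energy, measured from the separated molecules. The calculation locates a 17.1 kcal/mol barrier for the step. The step closes with an energy change of -78.6 kcal/mol between the isolated, relaxed molecules of the two sides. The barrier is that of a single starting conformer.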